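What groups sit on the atoms that have to react? The reaction as drawn is `COC/[CH:5]=[CH:3]/[CH:7]=[CH2:8].N#C[C:9](C#N)=[CH2:6]>>COC[C@@H:5]1[CH:3]=[CH:7][CH2:8][CH2:6][C:9]1(C#N)C#N`. In the four-carbon chain, C5 carries a methoxymethyl group, C3 and C7 carry hydrogen, and C8 is a methylene end. In the other molecule, C9 carries two cyano groups and C6 is a methylene end. The two substituted carbons, C5 and C9, are joined in the product, and so are the two methylene ends, C8 and C6. Two bonds form, C8-C6 and C5-C9, and they close a six-membered ring. C7-C3 rises to a double bond, while C8-C7, C3-C5 and C6-C9 each drop to a single bond. As drawn, from left to right, this step is a Diels-Alder reaction.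

What has to be known before a barrier for this step can be quoted? Where the geometries come from, to begin with. The saddle point, with its ring of six reacting atoms, and the minima on both sides were optimised at B3LYP-D3(BJ)/def2-SVP, and every other level here is a single point on those geometries. How high is the barrier at each level, and how far apart do the numbers lie for this one saddle point? Energies are given in electronic energy at B3LYP-D3(BJ)/def2-SVP in the gas phase and a barrier is counted from the separated molecules, unless something else is named. The reference for this step is a 2.5 kcal/mol barrier at B3LYP-D3(BJ)/def2-SVP in the gas phase, in electronic energy, above the separated molecules.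

Is that number safe to quote alone? The test is to keep the geometries and change the level. The single points start with a 12.4 kcal/mol barrier at B3LYP/6-31G(d)//B3LYP-D3(BJ)/def2-SVP in the gas phase, in electronic energy, above the separated molecules. A different functional with a different basis set comes next, and it brings a 7.9 kcal/mol barrier at ωB97X-D/6-311+G(d,p)//B3LYP-D3(BJ)/def2-SVP in the gas phase, in electronic energy, above the separated molecules. Keeping that functional and taking another basis set brings a 9.6 kcal/mol barrier at ωB97X-D/def2-TZVP//B3LYP-D3(BJ)/def2-SVP in the gas phase, in electronic energy, above the separated molecules.

What lies between the two sides of the step, and does that number also depend on the level? The reference here is a reaction energy of -44.8 kcal/mol at B3LYP-D3(BJ)/def2-SVP in the gas phase, in electronic energy, between the separate, relaxed molecules of the two sides. The single points start with a reaction energy of -33.7 kcal/mol at B3LYP/6-31G(d)//B3LYP-D3(BJ)/def2-SVP in the gas phase, in electronic energy, between the separate, relaxed molecules of the two sides. Next comes a reaction energy of -48.1 kcal/mol at ωB97X-D/6-311+G(d,p)//B3LYP-D3(BJ)/def2-SVP in the gas phase, in electronic energy, between the separate, relaxed molecules of the two sides. The last single point brings a reaction energy of -45.8 kcal/mol at ωB97X-D/def2-TZVP//B3LYP-D3(BJ)/def2-SVP in the gas phase, in electronic energy, between the separate, relaxed molecules of the two sides.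

One question remains for the sceptic: how large is each shift in the barrier, and in which direction, when it is measured against the level of the geometries? With B3LYP-D3(BJ)/def2-SVP as the reference, B3LYP/6-31G(d)//B3LYP-D3(BJ)/def2-SVP gives a barrier, counted from the separated molecules, that is 9.9 kcal/mol higher, in electronic energy in the gas phase. For the next single point, with B3LYP-D3(BJ)/def2-SVP as the reference, ωB97X-D/6-311+G(d,p)//B3LYP-D3(BJ)/def2-SVP gives a barrier, counted from the separated molecules, that is 5.4 kcal/mol higher, in electronic energy in the gas phase. And for the last, with B3LYP-D3(BJ)/def2-SVP as the reference, ωB97X-D/def2-TZVP//B3LYP-D3(BJ)/def2-SVP gives a barrier, counted from the separated molecules, that is 7.1 kcal/mol higher, in electronic energy in the gas phase.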